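`CCO[C@H:3]1[O:8][O:6][O:9][C@@H:4]1C>>C/[CH:4]=[O+:9]\[O-:6].CCO[CH:3]=[O:8]` In the ring's chain of three oxygen atoms, is it the middle oxygen whose charge turns most negative on the way to the transition state?

As drawn, the reactant `CCO[C@H:3]1[O:8][O:6][O:9][C@@H:4]1C` is a five-membered ring of three oxygen atoms and two carbon atoms, one carbon bearing an ethoxy group and the other a methyl group. The bonds C4-C3 and O6-O8 break, and the ring falls apart into `C/[CH:4]=[O+:9]\[O-:6]` and `CCO[CH:3]=[O:8]`. For the far end of this cleavage, where the path ends, the product molecules lie side by side in one complex.

The IAO charges on the labelled atoms, at B3LYP-D3(BJ)/def2-SVP, in e, each at the reactant end of the path, at the transition state and at the product end: C4 0.07, 0.10, 0.20; O9 -0.21, -0.03, 0.03; O6 -0.05, -0.19, -0.47; O8 -0.23, -0.36, -0.47; C3 0.26, 0.28, 0.40.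

O6 is the middle atom of the chain of three oxygens, and O8 is its neighbour bound to the ethoxy-bearing carbon; the calculation finds that on the way to the transition state O6 and O8 have become more negative by 0.14 e and 0.13 e: the two largest such shifts among the labelled atoms. O9 is the ring oxygen bound to the methyl-bearing carbon C4, drawn with a formal positive charge in the carbonyl oxide fragment, and here on the way to the transition state O9 has become more positive by 0.18 e: the largest such shift among the labelled atoms.

Bond by bond, the Wiberg order (IAO basis, at B3LYP-D3(BJ)/def2-SVP) at the reactant end of the path, the transition state, the product end: C4-C3 0.93, 0.66, 0.00; O6-O8 0.96, 0.42, 0.00; C4-O9 0.95, 1.06, 1.53; O8-C3 0.92, 1.33, 1.77.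

O6-O8 is an oxygen-oxygen bond of the ring and C4-C3 is its only carbon-carbon bond; in the computed orders, at the transition state O6-O8, which breaks, has gone through 56% of its change in bond order, the most among the bonds that form or break, and C4-C3, which breaks, through 29%, the least. C4-C3 and O6-O8 make up 50% and 50% of the stretching of the two breaking bonds in the transition state's imaginary mode (365i cm-1): about even shares. O8 becomes the carbonyl oxygen of the formate ester. The Wiberg orders of an atom's own changing bonds, summed at the reactant end of the path, then at the transition state, then at the product end: O8 (O6-O8 and O8-C3): 1.88, 1.75, 1.77, with a value at the transition state that is neither its lowest nor its highest by as much as 0.10. For the opening of the trioxolane ring the computed profile shows a barrier of 22.7 kcal/mol in electronic energy above the reactant at its lowest located minimum at ωB97M-V/def2-TZVP//B3LYP-D3(BJ)/def2-SVP in the gas phase. ωB97M-V/def2-TZVP puts the barriers of this class too high, and here B3LYP-D3(BJ)/def2-SVP happens to be the better guide: in the gas phase it gives this step an electronic barrier of 11.7 kcal/mol above the reactant at its lowest located minimum.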